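Which groups sit on the reacting atoms of `C[C:7](=O)[NH:6][CH:5](N)[CH:9](C)C>>C[C:7](=O)[CH:9](C)C.[H]/[N:6]=[CH:5]\N`? C5 carries an amino group and one hydrogen. N6 carries one hydrogen. C7 carries an oxo group and a methyl group. C9 carries two methyl groups and one hydrogen, which makes it the central carbon of an isopropyl group.

The class of this step gathers steps that start from one molecule, drawn from two public data sets and recomputed at one level, in each of which, as here, a carbon-carbon bond forms, a carbon-carbon bond breaks, a carbon-nitrogen bond breaks and a carbon-nitrogen single bond becomes a double bond. The sorting looks at the changing bonds and at which of them share an atom, at nothing beyond in the molecule; the members hold up to 10 non-hydrogen atoms.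

What is the starting molecule? The amide `C[C:7](=O)[NH:6][CH:5](N)[CH:9](C)C` has its acetyl carbon C7 bonded to N6, and N6 bonded to C5. C5 links three neighbours besides its hydrogen: N6, the amino nitrogen and C9.

Which bonds change? C9-C5 breaks, C7-N6 breaks, C9-C7 forms, and C5-N6 rises to a double bond. One molecule gives two in this single step. At the saddle point the reacting atoms C5, N6, C7 and C9 form a ring of four atoms.

What comes out? The ketone `C[C:7](=O)[CH:9](C)C` has the new bond C9-C7, with C7 bearing the oxo group, the methyl group and C9. The second product, formamidine, `[H]/[N:6]=[CH:5]\N`, has C5 bearing the amino group, one hydrogen and N6, and N6 bearing one hydrogen.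

In this class one molecule passes through the saddle point; level, geometries and harmonic frequencies: B3LYP-D3(BJ)/def2-SVP; an ideal gas, 298.15 K, 1 atm; barriers count from the minimum at the reactant end of the path. Three terms lead from the electronic barrier to the free energy of activation: zero-point energy, thermal enthalpy, and minus the temperature times the entropy, each as a change. In free energy the barrier of this step reads 83.0 kcal/mol, in electronic energy 84.5 kcal/mol: they differ by the correction, -1.5 kcal/mol. Among 151 steps of this class the correction runs from -4.1 kcal/mol to -1.5 kcal/mol in four cases of five, with -3.0 kcal/mol as its median; the step told here lies at the upper end of that range. The rule to carry over: electronic barrier less 3.0 kcal/mol gives the barrier in free energy, within 1.5 kcal/mol for at least four in five counted steps. For this step the median correction gives 81.5 kcal/mol, the computed barrier 83.0 kcal/mol: a gap of 1.5 kcal/mol, inside the margin.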